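`COc1ccc(/[C:2](C)=[S+:3]/[O-:6])cc1.FC(F)(F)[C:5]#[CH:9]`

Look at the two structures as drawn, and start with C2. In both members C2 is double-bonded to S3, S3 carries O6, and C2 also bears a methyl group. The third group on C2 is the one thing that differs: a 4-methoxyphenyl group in `COc1ccc(/[C:2](C)=[S+:3]/[O-:6])cc1` and a cyclopentyl group in `C/[C:2](=[S+:3]\[O-:6])C1CCCC1`. The partner is the same in both, `[CH:9]#[C:5]C(F)(F)F`, with a trifluoromethyl group on C5 and a hydrogen on C9. What has to happen? C2-C9 and O6-C5 are the new bonds. The atoms C2, S3, O6, C5 and C9 end up in a ring of five. The varied group sits directly on C2, an atom that gains a bond.

What would you expect from the structures alone? The forecaster reasoned that the 4-methoxyphenyl group would push electron density toward the reacting atoms through conjugation. It thought the alkyne with its trifluoromethyl group would welcome that density, and the barrier should fall. The cyclopentyl group was expected to donate less. The forecaster also reasoned that conjugation lost at C2 would eat into the advantage. The forecaster concluded that the 4-methoxyphenyl member would have the lower barrier, and it guessed a figure for the gap.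

Energies are given in electronic energy at ωB97M-V/def2-TZVP//B3LYP-D3(BJ)/def2-SVP in the gas phase, unless something else is named, and a barrier is counted from the separated molecules. The blind forecast that the 4-methoxyphenyl member would have the lower barrier holds: the barrier in electronic energy above the separated molecules at ωB97M-V/def2-TZVP//B3LYP-D3(BJ)/def2-SVP in the gas phase for the cyclopentyl member, 21.2 kcal/mol, is higher than that for the 4-methoxyphenyl member, 18.5 kcal/mol. As to the size of the gap, the blind forecast of 1.5 kcal/mol for the gap by which the 4-methoxyphenyl member would lie below the other, both barriers taken in electronic energy above the separated molecules at ωB97M-V/def2-TZVP//B3LYP-D3(BJ)/def2-SVP in the gas phase, came out 1.2 kcal/mol too small, which counts as a hit.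

What does swapping the group do, then, from one member to the other? In the calculation, the barrier in electronic energy above the separated molecules at ωB97M-V/def2-TZVP//B3LYP-D3(BJ)/def2-SVP in the gas phase of the 4-methoxyphenyl member lies 2.7 kcal/mol below that of the cyclopentyl member.

Now turn to the two transition states, and keep one convention in mind: by bond order is meant the Wiberg bond order in the IAO basis, by charge the IAO charge, at B3LYP-D3(BJ)/def2-SVP. The changed group sits on C2. The bond to ask about is C2-C9, and then O6-C5, with the charges on C2, O6, C9 and C5 beside them. The two members are about the same in the share of its change in bond order that C2-C9 has made, the share of its change in bond order that O6-C5 has made, the charge on C2, the charge on O6, the charge on C9 and the charge on C5, all at the transition state.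

Where does each transition state stand along the path? The transition state is early in both members.

And where does the step end? In the calculation, the reaction energy in electronic energy between the separate, relaxed molecules of the two sides at ωB97M-V/def2-TZVP//B3LYP-D3(BJ)/def2-SVP in the gas phase for the cyclopentyl member, -54.9 kcal/mol, is lower than that for the 4-methoxyphenyl member, -51.5 kcal/mol.

The last thing to look at is the pair of barriers from the geometry step: the barrier in electronic energy above the separated molecules at B3LYP-D3(BJ)/def2-SVP in the gas phase for the 4-methoxyphenyl member, 9.7 kcal/mol, is lower than that for the cyclopentyl member, 11.6 kcal/mol.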